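`COc1ccccc1[N+:9]([BH3-:1])=[CH2:3]`

Look at N9 and its neighbours with me. N9 carries an aryl ring, and a methoxy group stands on the ring carbon next to the point of attachment. N9 also carries B1, and a double bond joins it to C3. Here is the step as drawn: `COc1ccccc1[N+:9]([BH3-:1])=[CH2:3]>>COc1ccccc1[N:9]([BH2:1])[CH3:3]`.

The step drawn here, read from left to right, is a hydride shift from boron to carbon in the Lewis adduct of a borane and an imine. The step starts from the Lewis adduct of the borane and the imine, and the B-N bond stays; the saddle point and the path are computed here for that adduct alone, in the gas phase.

What do you have on the left? You have one molecule with two formal charges, plus on N9 and minus on B1. B1 bears three hydrogens, H1 among them, and C3 is a methylene end with two hydrogens. What do you have on the right? You have a neutral molecule, with no formal charge on any atom. B1 bears two hydrogens, and C3 is now a methyl group on N9. Which bond is new? H1-C3 forms. Which bond is gone? B1-H1 breaks, as H1 passes from B1 to C3. What else can you read off the drawing? C3-N9 drops to a single bond. Now count neighbours: B1 has four on the left and three on the right, and C3 has three on the left and four on the right.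

A reaction energy is the difference between the reactant and the product, each at its lowest located minimum; both levels are run on one set of geometries, from B3LYP-D3(BJ)/def2-SVP; the comparison is of electronic energies in the gas phase. The reaction energy of this step is -31.8 kcal/mol at B3LYP-D3(BJ)/def2-SVP, -30.7 kcal/mol at B3LYP-D3(BJ)/def2-TZVP: the reaction energy shifts by +1.1 kcal/mol. Over 108 counted steps of this class, shifts run from +0.9 kcal/mol to +1.6 kcal/mol in eight cases of ten, with a median of +1.3 kcal/mol; this step, one of those counted, lies inside that span. As to a further step of the class, add 1.3 kcal/mol to its reaction energy at B3LYP-D3(BJ)/def2-SVP to estimate the one at B3LYP-D3(BJ)/def2-TZVP, usually to within 0.4 kcal/mol (how far that span reaches from its median); such a margin covers the move from one level to the other and says nothing of the error left at the second. Worked on this step, -31.8 kcal/mol plus 1.3 kcal/mol makes -30.5 kcal/mol, against -30.7 kcal/mol at B3LYP-D3(BJ)/def2-TZVP; the difference, 0.2 kcal/mol, is inside the margin; the rule aside, 1.1 kcal/mol separates the value at B3LYP-D3(BJ)/def2-SVP from the value at B3LYP-D3(BJ)/def2-TZVP.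

How often such an estimate holds was counted on some computed cases of the class; for further cases it may hold less often.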